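On the board we have two reactions, and we read the groups first. The chloro member pairs the diene `[CH2:3]=[CH:7]/[CH:8]=[CH:4]/Cl` with the anhydride `O=C1[CH:9]=[CH:2]C(=O)O1`, and the methyl member pairs the diene `[CH2:3]=[CH:7]/[CH:8]=[CH:4]/C` with that same anhydride. In the anhydride, C2 and C9 are the two alkene carbons, and each carries a carbonyl group of the five-membered ring. In each diene, C3 is the bare methylene end, and C4 at the other end carries the group we vary: a chlorine atom in one, a methyl group in the other. Two bonds form, C3-C9 and C4-C2, closing a new six-membered ring. C7-C8 rises to a double bond, while C3-C7, C8-C4 and C9-C2 each drop to a single bond. The group we changed therefore sits directly on an atom that gains a bond.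

What would we guess from these drawings alone? The forecaster reasoned that the anhydride would be a strongly electron-poor partner, and that the rate would hang on how readily the diene would give up electron density. It reasoned that the methyl group would act as a mild donor and raise the diene's filled pi orbital, but it was probably mistaken to put the largest effect at C4, since a donor there usually makes the far end, C3, the more nucleophilic one. The forecaster expected chlorine to pull density through the sigma framework against the donation of its lone pairs. It thought that this pull would leave the diene less nucleophilic than the methyl case and weaken the forming C4-C2 interaction. The forecaster expected the methyl member to have the lower barrier and guessed the size of the gap too.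

Unless something else is named, an energy here is an electronic energy at ωB97M-V/def2-TZVP on geometries from B3LYP-D3(BJ)/def2-SVP in the gas phase, and a barrier is counted from the separated molecules. The blind forecast that the methyl member would have the lower barrier holds: the barrier in electronic energy above the separated molecules at ωB97M-V/def2-TZVP//B3LYP-D3(BJ)/def2-SVP in the gas phase for the methyl member, 11.1 kcal/mol, is lower than that for the chloro member, 14.0 kcal/mol. On the gap, the blind forecast of 2.0 kcal/mol for the gap by which the methyl member would lie below the other, both barriers taken in electronic energy above the separated molecules at ωB97M-V/def2-TZVP//B3LYP-D3(BJ)/def2-SVP in the gas phase, came out 0.9 kcal/mol too small, which counts as a hit. Written as a plain difference, the barrier in electronic energy above the separated molecules at ωB97M-V/def2-TZVP//B3LYP-D3(BJ)/def2-SVP in the gas phase of the chloro member lies 2.9 kcal/mol above that of the methyl member.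

Now we walk through each transition state, where in both members the reacting atoms form a ring of six atoms on the endo path. The charges are IAO charges and the bond orders are of Wiberg's kind, in the IAO basis, at B3LYP-D3(BJ)/def2-SVP. On the position along the path, the transition state is early in both members. We begin with C4-C2, the new bond on the carbon that bears the group, and we measure it against C3-C9. C3-C9 at the transition state of the methyl member, 2.18 Å, is shorter than C4-C2, 2.33 Å, and C4-C2 at the transition state of the chloro member, 2.33 Å, is longer than C3-C9, 2.15 Å. The two members are about the same in the C3-C9 distance, the C4-C2 distance, the charge on C3, the charge on C9 and the charge on C2, all at the transition state. At C4 itself, where the group sits, the charge on C4 at the transition state of the methyl member, -0.06 e, is more positive than that at the transition state of the chloro member, -0.12 e.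

Where does the step end? For the two products, the reaction energy in electronic energy between the separate, relaxed molecules of the two sides at ωB97M-V/def2-TZVP//B3LYP-D3(BJ)/def2-SVP in the gas phase for the methyl member, -45.3 kcal/mol, and that for the chloro member, -45.3 kcal/mol, are about the same. One more pair of barriers goes on the board, from the level that gave us the geometries: the barrier in electronic energy above the separated molecules at B3LYP-D3(BJ)/def2-SVP in the gas phase for the chloro member, 6.7 kcal/mol, is higher than that for the methyl member, 4.1 kcal/mol.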